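In `CC(N(C)N)[CH:4](C)[OH:7]>>CC(N(C)N)[C:4](C)=[O:7].[H][H]`, H7-H4 has to form, C4-H4 and O7-H7 have to break, and C4-O7 rises to a double bond. This step is classed by the bonds that change in it: a hydrogen-hydrogen bond forms, a carbon-hydrogen bond breaks, a hydrogen-oxygen bond breaks and a carbon-oxygen single bond becomes a double bond; the other members are steps that start from one molecule, taken from two public data sets and computed anew, that share this pattern. Of a structure only the changing bonds, and which of them have an atom in common, decide on membership; 9 non-hydrogen atoms is the largest member's size.

What is the reactant? It is one neutral open-chain molecule: a chain of four carbons with a hydroxyl group on one inner carbon and a methylhydrazinyl group on the other.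

What sits at the reacting atoms? C4 is the carbon with the hydroxyl group, and it carries H4, O7, a methyl group and the neighbouring chain carbon. That neighbour bears a methyl group of its own and a nitrogen, which in turn holds a methyl group and an amino group. O7 is bonded to C4 and H7.

Where do the two hydrogens start? H4 sits on C4 and H7 on O7, and C4 and O7 are bonded to each other. At the saddle point C4, O7, H7 and H4 form a ring of four atoms.

What is new in the products? C4 now bears O7 by a double bond, which makes the organic product a ketone, and O7 is the carbonyl oxygen. H4 and H7 are now bonded to each other as dihydrogen, a molecule of its own.

Barriers from the minimum at the reactant end of the path, in electronic energy, in the gas phase, on geometries optimised at B3LYP-D3(BJ)/def2-SVP.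

Between M06-2X/def2-TZVP and ωB97M-V/def2-TZVP this step's barrier moves by -1.6 kcal/mol: from 88.4 kcal/mol to 86.8 kcal/mol. In its class, 106 steps computed alike, the same change comes to -1.8 kcal/mol in the median and to between -2.7 kcal/mol and -1.4 kcal/mol in eight of ten: this step lies inside that span. In eight of ten or more of these steps the class's median, added to the barrier at M06-2X/def2-TZVP, gave the barrier at ωB97M-V/def2-TZVP to within 0.9 kcal/mol: on a next step of the class computed alike allow for that much. This step's own barriers, 88.4 kcal/mol at M06-2X/def2-TZVP and 86.8 kcal/mol at ωB97M-V/def2-TZVP, differ by 1.6 kcal/mol; the sum with the median, 86.6 kcal/mol, is 0.2 kcal/mol off, within the allowance. This step is one of the 106 steps counted.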